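Looking at `[H]/[N:1]=[C:9](/C=C)O[CH2:5][CH2:2][OH:8]`, the forecaster pictured the hydroxyethyl chain being cut in two in a single sweep. The drawn structures say what has to happen. H8 leaves O8, so the O8-H8 bond breaks, and it lands on the imine nitrogen, so the N1-H8 bond forms. In the chain, C5-C2 breaks. C5 stays on the ether oxygen and the C5-C9 bond forms, which closes a three-membered ring. The pieces that come out are `C=CC1(N)CO1` and `C=O`. The reacting atoms make up a ring of six atoms at the transition state.

The forecaster reasoned that a small ring is built here while a carbon-carbon single bond of the chain is given up. It thought that neither fragment gets special stabilisation from its neighbours, and that the vinyl group on C9 would help only slightly. The forecaster concluded that the step should cost energy overall. The transition state should therefore look like the products, in the forecaster's view. It expected the chain bond to be stretched a good way at that point, and it expected the new ring bond to be fairly short. The forecaster argued that several bonds reorganising at once through a floppy cyclic array should push the barrier above what ordinary pericyclic reactions need.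

Now to the calculation, geometry to begin with. The saddle point shows 1.93 Å for C5-C9 and 1.12 Å for N1-H8 and 2.03 Å for C5-C2 and 1.44 Å for O8-H8 at the transition state. For reference, the chain bond starts with C5-C2 at 1.52 Å at the reactant end of the path, and the ring bond ends with C5-C9 at 1.49 Å at the product end of the path.

How far has each bond changed at that point? A word on the bookkeeping: charges are IAO charges and bond orders are Wiberg bond orders in the IAO basis, at B3LYP-D3(BJ)/def2-SVP. For the hydrogen on its way from oxygen to nitrogen, O8-H8 has covered 74% of the way to its product bond order at the transition state, and N1-H8 has covered 72% of the way to its product bond order. For the carbon skeleton, C5-C2 has covered 49% of the way to its product bond order, and C5-C9 has covered 35% of the way to its product bond order. As for the sequence, along the path C5-C9 lags behind N1-H8. Over the whole set, the four forming and breaking bonds have made 58% of their change in bond order on average at the transition state. The calculation also gives a synchronicity of 0.82 at the transition state, and the path runs in one stage.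

The charges tell where electron density sits on the carbon that changes partners. The calculation gives C5 with a charge of -0.06 e at the reactant end of the path and then C5 with a charge of -0.16 e at the transition state. Its new partner shows C9 with a charge of 0.40 e.

Next the energies, and the convention for them: energies are given in electronic energy at ωB97M-V/def2-TZVP//B3LYP-D3(BJ)/def2-SVP in the gas phase, unless something else is named, and a barrier is counted from the minimum at the reactant end of the path. The calculation gives a reaction energy of 31.9 kcal/mol in electronic energy between the minima at the two ends of the path at ωB97M-V/def2-TZVP//B3LYP-D3(BJ)/def2-SVP in the gas phase. For the climb to the saddle point it gives a barrier of 68.2 kcal/mol in electronic energy above the minimum at the reactant end of the path at ωB97M-V/def2-TZVP//B3LYP-D3(BJ)/def2-SVP in the gas phase.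

That leaves the four items of the forecast, taken one at a time. On the new ring bond: the blind forecast of 2.00 Å for C5-C9 at the transition state came out 0.07 Å too long, which counts as a hit. On the chain bond: the forecast of 2.15 Å for C5-C2 came out 0.12 Å too long, which counts as a hit. On the place of the saddle point along the path: the blind forecast that the transition state would be late does not hold: the saddle point is central. On the height of the climb: the blind forecast of 55.0 kcal/mol for the barrier in electronic energy above the minimum at the reactant end of the path at ωB97M-V/def2-TZVP//B3LYP-D3(BJ)/def2-SVP in the gas phase came out 13.2 kcal/mol too low.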